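What has to be made and broken in `Brc1ccc([CH2:7][OH:3])cc1.C1CC1[N:1]=[CH2:4]>>Brc1ccc([CH:7]=[O:3])cc1.C1CC1[NH:1][CH3:4]`?

Two bonds have to be made, H7-C4 and H3-N1, and two have to be broken, H7-C7 and O3-H3. The step drawn here, read from left to right, is an uncatalysed transfer of two hydrogens from an alcohol to an imine. On the left stands the alcohol `[OH:3][CH2:7]c1ccc(Br)cc1`, a benzene ring with bromine on one carbon and the side-chain carbon C7 on the carbon opposite. C7 carries O3, H7 and a second hydrogen that has no label, and O3 carries H3. Beside it stands the imine `[CH2:4]=[N:1]C1CC1`. Its C4 is a methylene end, double-bonded to N1, and N1 carries a cyclopropyl ring of three carbons and no hydrogen. H7 and H3 start on neighbouring atoms of one molecule and end on neighbouring atoms of the other. On the right, the alcohol has become the aldehyde `[O:3]=[CH:7]c1ccc(Br)cc1`. C7-O3 rises to a double bond. C7 now carries one hydrogen, and O3 carries none. The imine has become the amine `[CH3:4][NH:1]C1CC1`. C4-N1 drops to a single bond. C4 is now a methyl carbon with the former H7 among its three hydrogens, and N1 bears the cyclopropyl ring, that methyl group and the former H3. Every species on both sides is neutral as drawn.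

One set of geometries, optimised at B3LYP-D3(BJ)/def2-SVP, serves both levels; all energies are electronic energies in the gas phase; by reaction energy is meant the difference between the separate, relaxed molecules of the two sides. For this step the calculation gives a reaction energy of -12.1 kcal/mol at B3LYP-D3(BJ)/def2-SVP and of -9.9 kcal/mol at ωB97M-V/def2-TZVP: the reaction energy shifts by +2.2 kcal/mol. For this class (188 counted steps), the median shift is +1.7 kcal/mol, with eight of ten between +0.2 kcal/mol and +2.8 kcal/mol; among those counted, this step lies inside that span. Given a further step of the class, the estimate of the reaction energy at ωB97M-V/def2-TZVP is the value at B3LYP-D3(BJ)/def2-SVP plus 1.7 kcal/mol, allowing 1.5 kcal/mol (how far that span reaches from its median); what the margin covers is the shift's spread among the counted steps, not the error of either level; 1.5 kcal/mol of margin on a median of 1.7 kcal/mol is more than half: what carries to a further step is the direction of the shift more than its size. Worked on this step, -12.1 kcal/mol plus 1.7 kcal/mol makes -10.4 kcal/mol; the value computed at ωB97M-V/def2-TZVP is -9.9 kcal/mol; the two values lie 0.5 kcal/mol apart, inside the margin; without the median shift the two values lie 2.2 kcal/mol apart.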